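`C/[N+:5]([O-:3])=[CH:6]/C1CC1.CCOC[C:9]#[CH:4]`

The bonds to make are C6-C4 and O3-C9, and the reaction as drawn is `C/[N+:5]([O-:3])=[CH:6]/C1CC1.CCOC[C:9]#[CH:4]>>CCOC[C:9]1=[CH:4][C@@H:6](C2CC2)[N:5](C)[O:3]1`. No bond has to be broken outright. C6-N5 drops to a single bond. C4-C9 is drawn triple on the left and double on the right. N5-O3 is drawn single on both sides.

Now the partners. In the left-hand molecule, N5 carries a methyl group and a formal plus charge, O3 is bonded to N5 and carries a formal minus charge, and C6 carries one hydrogen and the cyclopropyl ring. In the right-hand molecule, C4 is the open end of the triple bond with its one hydrogen, and C9 carries the ethoxymethyl chain. So the carbon with the cyclopropyl ring ends up bonded to the carbon at the open end, and the oxygen ends up bonded to the carbon with the chain. The product is a ring of five atoms. Going round it from O3, the atoms are O3, C9, C4, C6 and N5, and N5 is bonded back to O3. In that ring neither N5 nor O3 carries a formal charge, and C6 is drawn with a fixed configuration.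

As drawn, from left to right, this step is a 1,3-dipolar cycloaddition of a nitrone to an alkyne.

What it costs to get across is a matter for the calculation. Unless something else is named, barriers are counted from the complex of the two partners and given in electronic energy, in the gas phase, at B3LYP-D3(BJ)/def2-SVP, and charges are IAO charges and bond orders are Wiberg bond orders in the IAO basis.

Where does the transition state lie? The transition state comes at 41% of the stretch of the path in which the bonds change. In the calculation, with C6-C4 and O3-C9 as the bonds to watch, the point at 41% of the stretch of the path in which the bonds change has an electronic energy at B3LYP-D3(BJ)/def2-SVP in the gas phase of 17.1 kcal/mol above the complex of the two partners, with 2.17 Å for C6-C4 (bond order 0.35), 2.15 Å for O3-C9 (0.29).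

How does that position rate, early or late? Early or late is judged here by the bond orders: on average the two forming bonds have come 31% of their way at the transition state (early under 40%, late over 60%), which makes it early; the place on the way, in per cent of the stretch, is a second measure.

How high is the climb to that point? The calculation gives a barrier that comes to 17.1 kcal/mol above the complex of the two partners, in electronic energy at B3LYP-D3(BJ)/def2-SVP in the gas phase. A second calculation gives a barrier that comes to 19.0 kcal/mol above the complex of the two partners, in electronic energy at ωB97M-V/def2-TZVP//B3LYP-D3(BJ)/def2-SVP in the gas phase.

The path runs in one stage.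

Now look at C6-C4 and O3-C9 again. The point at 97% of the stretch of the path in which the bonds change has an electronic energy at B3LYP-D3(BJ)/def2-SVP in the gas phase of 25.9 kcal/mol below the complex of the two partners, with 1.56 Å for C6-C4 (bond order 0.96), 1.46 Å for O3-C9 (0.96).

The point at 97% of that stretch is not the path's end: its energy stands 13.9 kcal/mol above the minimum at the product end of the path. The step has a -39.8 kcal/mol reaction energy between the minima at the two ends of the path, in electronic energy at B3LYP-D3(BJ)/def2-SVP in the gas phase.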